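`[H]/N=[C:2](\[C-:3]=[NH2+:1])[C:5](N)=O>>N=[C:2]=[C:3]([C:5](N)=O)[NH2:1]` The bonds that change can be read directly off the two drawings. The reactant carries a primary amide group on an imine carbon, which is also joined to a formally anionic carbon that is doubly bonded to a cationic amino nitrogen. In the product a ketenimine unit ends in a carbon that bears both the amino group and the amide. C5-C3 forms and C5-C2 breaks.

The Wiberg bond orders (IAO basis, at B3LYP-D3(BJ)/def2-SVP) of the bonds that change, each at the reactant end of the path, at the transition state and at the product end: C5-C3 0.02, 0.34, 0.98; C5-C2 0.93, 0.37, 0.02; C3-N1 1.70, 1.34, 1.08; C3-C2 1.07, 1.58, 1.64. The amide carbon C5 is an end of both C5-C3 and C5-C2, and its two partners C3 and C2 are themselves joined in both drawings. For this migration of the amide group, among the bonds that form or break the one furthest along at the transition state is C5-C2, which breaks, at 62% of its change in bond order; the one least far along is C5-C3, which forms, at 34%. A synchronicity of 1 would mean that the bonds that form or break (C5-C3 and C5-C2) have all gone through the same share of their change in bond order at the transition state; it is 0.71, and the bonds that only change their order are not counted in it.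

Atom by atom, the IAO charge, at B3LYP-D3(BJ)/def2-SVP, in e at the reactant end of the path, the transition state, the product end: N1 -0.31, -0.41, -0.51; C3 -0.21, -0.11, -0.06; C5 0.41, 0.42, 0.42; C2 0.10, 0.14, 0.16. N1 is the nitrogen of the amino group, drawn with a formal positive charge in the reactant and neutral in the product. It is attached to C3, the neighbour of C2, and sits next to C5-C2 with that one atom between. According to the computed charges, the largest shift toward negative charge among the labelled atoms on the way to the transition state is N1's: 0.10 e. Of the whole shift in charge on the labelled atoms the larger part lies before the transition state.

For the passage of the amide group from C2 to C3 the calculation gives a barrier of 33.6 kcal/mol in electronic energy above the minimum at the reactant end of the path at ωB97M-V/def2-TZVP//B3LYP-D3(BJ)/def2-SVP in the gas phase.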